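At the reactant end of the path there are two separate molecules and every bond is still as drawn. One is the silyl azide `C[Si](C)(C)[N:7]=[N+:3]=[N-:4]`, a chain of three nitrogens with the trimethylsilyl group on N7, then N3 in the middle with a formal positive charge, then N4 at the free end with a formal negative charge. The other is the alkynyl ketone `CC(=O)[C:8]#[CH:9]`, whose triple bond runs from C8, the carbon that carries the acetyl group, to C9, the terminal carbon with its one hydrogen. The product is `CC(=O)[c:8]1[n:7]([Si](C)(C)C)[n:3][n:4][cH:9]1`, a five-membered ring made of three nitrogens and two carbons.

Reading the two drawings side by side tells what has to happen. N7-C8 forms, joining the silylated nitrogen to the acetyl-bearing carbon. N4-C9 forms, joining the free end of the azide to the terminal carbon. The silyl group and the acetyl group therefore end up on neighbouring ring atoms. Inside the partners, C8-C9 drops to a double bond and N3-N7 drops to a single bond.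

That leaves the questions a chemist wants settled. How long are the two new bonds at the start of the stretch in which the bonds change, and what has it cost by then? Where on that stretch does the transition state lie? How high is the barrier? Does the path pause anywhere between the two ends?

Two conventions come in here. For the bonds, by bond order is meant the Wiberg bond order in the IAO basis. For the energies, what follows is electronic energy at B3LYP-D3(BJ)/def2-SVP in the gas phase wherever nothing else is named, with each barrier counted from the complex of the two partners.

Begin with the two gaps that have to close, between N7 and C8 and between N4 and C9. In the calculation, 2% into the stretch of the path in which the bonds change, the electronic energy at B3LYP-D3(BJ)/def2-SVP in the gas phase stands at 11.2 kcal/mol above the complex of the two partners; N7-C8 is 2.51 Å long (bond order 0.06), N4-C9 is 2.40 Å long (0.09).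

The next thing to look for is the top of the hill. On the computed path, the transition state lies at 34% of the stretch of the path in which the bonds change. By the same measure, judged by how far the bond changes have come, the transition state is early. Its height comes out as a 20.7 kcal/mol barrier in electronic energy above the complex of the two partners at B3LYP-D3(BJ)/def2-SVP in the gas phase. A second energy on the same geometries gives a 24.2 kcal/mol barrier in electronic energy above the complex of the two partners at ωB97M-V/def2-TZVP//B3LYP-D3(BJ)/def2-SVP in the gas phase.

Is there a resting place on the way, an open-chain species with only one of the two new bonds in place? Followed from end to end, the path has a single stage.

Past the top, the same two contacts are again what to watch, now with an eye on their bond orders. Going on along the path, 48% into the stretch of the path in which the bonds change, the electronic energy at B3LYP-D3(BJ)/def2-SVP in the gas phase stands at 16.8 kcal/mol above the complex of the two partners; N7-C8 is 2.09 Å long (bond order 0.45), N4-C9 is 1.83 Å long (0.64).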